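Look at what sits on the reacting carbons in `OC/[CH:8]=[CH:7]/COC/[CH:5]=[CH:9]/[CH:4]=[CH2:2]>>OC[C@H:8]1[CH2:2][CH:4]=[CH:9][C@@H:5]2COC[C@@H:7]21`. As drawn, from left to right, this step is an intramolecular Diels-Alder reaction. The left side is one open-chain molecule, with an alcohol at one end, a conjugated diene at the other and an ether oxygen in between. C8 and C7 are the two carbons of an isolated double bond. C8 bears a hydroxymethyl group, and C7 bears a methylene that leads to the ether oxygen. A second methylene on the far side of that oxygen leads to C5, one end of the diene, whose four carbons run C5, C9, C4, C2. That makes a three-atom link, methylene, oxygen, methylene, from C7 to C5. C2, the other end of the diene, is a terminal methylene with no group on it. Each oxygen stands one methylene away from the carbons that react, and none is bonded directly to them. The right side is one bicyclic molecule. Two bonds form: C2-C8 and C5-C7. C8-C7 drops to a single bond. C2-C4 and C9-C5 each drop to a single bond, and C4-C9 rises to a double bond. The carbon ring on the right has six members, the ring holding the ether oxygen has five, and the two share the new C5-C7 bond. On the right, C5, C7 and C8 are stereocentres. Throughout this class one molecule becomes another; geometries, harmonic frequencies and energies are all computed at B3LYP-D3(BJ)/def2-SVP in the gas phase; both reaction energies are differences between the reactant and the product, each at its lowest located minimum, product side less reactant side. For this step the calculation gives a reaction energy of -35.0 kcal/mol in electronic energy and of -30.9 kcal/mol with zero-point energy: its correction is +4.1 kcal/mol. Every vibration keeps some energy even at absolute zero, its zero-point energy; the number of molecules stays the same, so no free motion is traded for vibration: the correction comes from vibrations that have grown stiffer or softer. Over all 14,077 computed steps in which one molecule becomes another, whatever their class, none larger than 26 non-hydrogen atoms, the median of the corrections is 0.0 kcal/mol and four in five fall between -0.9 kcal/mol and +1.8 kcal/mol; for a step whose class is not counted, that gives: the electronic reaction energy as it stands, margin 1.8 kcal/mol. Narrowed to this class (360 counted steps) the median correction is +4.1 kcal/mol and four in five fall between +3.6 kcal/mol and +4.6 kcal/mol; this step lies inside that range. The finer rule puts the reaction energy with zero-point energy of a further step of the class at its electronic reaction energy plus 4.1 kcal/mol, margin 0.5 kcal/mol, as far as that range reaches from the median; such a margin covers the correction alone and says nothing of how accurate either reaction energy is. Here the rule by the count of molecules leaves -35.0 kcal/mol as it stands, and the calculation gives -30.9 kcal/mol: a gap of 4.1 kcal/mol, outside that rule's margin of 1.8 kcal/mol. The class's rule on this step: -35.0 kcal/mol plus 4.1 kcal/mol gives -30.9 kcal/mol, which is the computed value to the tenth; on this step the class's rule is the closer of the two.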